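`C[C:7]1=[C:6](Oc2ccccc2)[O:10][C:5](=[O:4])[C:8]1=[O:3]`

Which bonds have to be made and broken in this step, and what stands on each side of it?

The bonds to read are O10-C5 and C5-C8, in this reaction: `C[C:7]1=[C:6](Oc2ccccc2)[O:10][C:5](=[O:4])[C:8]1=[O:3]>>C[C:7]([C:6](Oc1ccccc1)=[O:10])=[C:8]=[O:3].[C-:5]#[O+:4]`. As drawn, from left to right, this step is a loss of carbon monoxide from a furan-2,3-dione to an alpha-oxoketene.

Let us take the left side of the arrow. O10-C5 and C5-C8 both break, and no two atoms that were apart in the reactant become bonded. The reactant, `C[C:7]1=[C:6](Oc2ccccc2)[O:10][C:5](=[O:4])[C:8]1=[O:3]`, is a single molecule built on a five-membered ring with one ring oxygen and four ring carbons. Around that ring, O10 is bonded to C5 and to C6, C6 is double-bonded to C7, and C7 is bonded to C8, which closes back onto C5. Both C5 and C8 are carbonyl carbons, C5 carrying O4 and C8 carrying O3, and they stand next to each other in the ring. C7 bears a methyl group. C6 bears a phenoxy group, and its oxygen is a second oxygen on C6 beside O10.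

The right side holds two molecules. One is carbon monoxide, `[C-:5]#[O+:4]`, with a formal negative charge on C5 and a formal positive charge on O4. The other is an open chain, `C[C:7]([C:6](Oc1ccccc1)=[O:10])=[C:8]=[O:3]`. In it C7 is double-bonded to C8, and C8 is double-bonded to O3, which makes the ketene unit. C6 is now the carbonyl carbon of a phenyl ester, with O10 as its carbonyl oxygen. In the drawing, O10-C6 rises to a double bond, C7-C6 drops to a single bond, C8-C7 rises to a double bond, and C5-O4 rises to a triple bond.

All energies are electronic energies in the gas phase; one set of geometries, optimised at B3LYP-D3(BJ)/def2-SVP, serves both levels; each reaction energy is taken between the separate, relaxed molecules of the two sides. At B3LYP-D3(BJ)/def2-SVP this step's reaction energy is 10.5 kcal/mol; at B3LYP-D3(BJ)/def2-TZVP it is 4.5 kcal/mol; that is a shift of -6.0 kcal/mol. In this class, with 350 steps counted, the shift has its median at -6.6 kcal/mol; -7.7 kcal/mol to -6.1 kcal/mol holds eight of ten; this step is among those counted and lies over that span. Given a further step of the class, its reaction energy at B3LYP-D3(BJ)/def2-SVP less 6.6 kcal/mol stands for the one at B3LYP-D3(BJ)/def2-TZVP, give or take 1.1 kcal/mol, that span's farthest reach from its median; the margin is on the shift between the two levels alone, not on how accurate either level is. Worked on this step, 10.5 kcal/mol less 6.6 kcal/mol makes 3.9 kcal/mol; the value computed at B3LYP-D3(BJ)/def2-TZVP is 4.5 kcal/mol; the two values lie 0.6 kcal/mol apart, inside the margin; since the margin is the span's longer side, a step beyond the end nearer the median can still lie inside it.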